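`[CH2:4]=[N+:2]=[N-:7].CC(=O)N(C)[C:6](C)=[CH2:8]>>CC(=O)N(C)[C:6]1(C)[CH2:4][N:2]=[N:7][CH2:8]1`

`[CH2:4]=[N+:2]=[N-:7].C[C:6]([N+](=O)[O-])=[CH2:8]>>C[C:6]1([N+](=O)[O-])[CH2:4][N:2]=[N:7][CH2:8]1`

The two reactions drawn here belong to one class: read from left to right, each is a 1,3-dipolar cycloaddition of a diazo compound to an alkene.

Both the acetyl(methyl)amino member and the nitro member share one reagent, diazomethane, drawn with C4 as its carbon, N2 as its central nitrogen with a formal positive charge, and N7 as its terminal nitrogen with a formal negative charge. Both also share the alkene frame: a carbon-carbon double bond joins C6 and C8, C8 is a methylene end, and C6 bears a methyl group. In each member, two bonds form, C4-C6 and N7-C8. No bond breaks as drawn: C4-N2 drops to a single bond, and C6-C8 drops to a single bond. The one group that is changed sits on C6, an atom of the new bond C4-C6. In the acetyl(methyl)amino member, C6 is bonded to a nitrogen that also carries a methyl group and an acetyl group. In the nitro member, C6 is bonded to the nitrogen of a nitro group. Each product is a five-membered ring of C6, C4, N2, N7 and C8, with a double bond joining N2 and N7. C4 and C8 are methylene carbons of that ring, and C6 carries the methyl group and the changed group outside it.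

Both kinds of energy rest on the geometries computed at B3LYP-D3(BJ)/def2-SVP, and the harmonic frequencies are computed there too; either member's barrier starts from the separated molecules; the barriers are given at B3LYP-D3(BJ)/def2-SVP, in the gas phase, all of them; gaps of 1.0 kcal/mol or less are left uncalled; 298.15 K and 1 atm, ideal gas, are the conditions of the free energies; at the saddle point the two molecules move as one: of two molecules' translation and rotation only one molecule's is left, and the free energy counts that loss where the electronic energy does not.

In electronic energy the barrier is 19.3 kcal/mol for the acetyl(methyl)amino member and 9.6 kcal/mol for the nitro member: the two lie 9.7 kcal/mol apart, and the nitro member has the lower barrier.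

In free energy the calculation gives 34.2 kcal/mol for the acetyl(methyl)amino member and 23.7 kcal/mol for the nitro member; the gap is 10.5 kcal/mol, and the lower barrier is the nitro member's.

With the change of the kind of energy the acetyl(methyl)amino member's barrier moves by +14.9 kcal/mol and the nitro member's by +14.1 kcal/mol; with its sign, as the nitro member's barrier less the acetyl(methyl)amino member's, the gap reads -9.7 kcal/mol and then -10.5 kcal/mol: a move of 0.8 kcal/mol.

Across 124 counted pairs of 143 reactions in this class, the same change of the kind of energy moves a barrier by 13.7 kcal/mol in the median and a pair's gap by 0.5 kcal/mol, sizes without sign; eight of ten gaps move by 1.0 kcal/mol or less; the order that is called in electronic energy, in 103 pairs, stands in free energy in 100, is turned round in none and is too close to call in 3; the count takes in this pair too.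

With a further pair of the class in view, carry the gap over from electronic energy to free energy unchanged and allow 1.0 kcal/mol, which covers eight cases of ten; a barrier by itself moves by 13.7 kcal/mol in the median, at least twice as far as a gap (0.5 kcal/mol); how true the harmonic treatment is lies outside these numbers.

This pair's own move of the gap, 0.8 kcal/mol, lies within the 1.0 kcal/mol that covers eight cases of ten; the order of the two holds, with the nitro member the lower in electronic energy as in free energy.

How often such an estimate holds was counted on some computed cases of the class; for further cases it may hold less often.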